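Let us start with what is drawn. The reactant is `C/[N:2]=[C:1](C)/[N:3]=[C:9](/N)[NH:7]N`. C1 carries a methyl group and sits between two nitrogens: N2, which bears a methyl group of its own, and N3. N3 is joined in turn to C9, and C9 holds an amino group and N7. N7 has one hydrogen and a terminal amino group on it. Now the product, `C[N:2](/[C:1](C)=[N:3]\[C-:9]=[NH2+])[NH:7]N`. Here N7, with its amino group still attached, is on N2. C9 keeps only N3 and the nitrogen that was its amino group, and it is drawn with a negative formal charge next to a positive nitrogen.

We can list the changes from the two drawings. N7-N2 forms. N7-C9 breaks. C1-N2 and N3-C9 drop to single bonds, and C1-N3 and the bond from C9 to its amino nitrogen rise to double bonds. At the saddle point the reacting atoms N2, C1, N3, C9 and N7 make a ring of five atoms, and the hydrazino group passes across it from carbon to nitrogen.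

The saddle point and the minima on both sides are optimised at B3LYP-D3(BJ)/def2-SVP, and every other level is a single point on those geometries. Our convention goes on the board once: unless something else is named, an energy here is an electronic energy at B3LYP-D3(BJ)/def2-SVP in the gas phase, and a barrier is counted from the minimum at the reactant end of the path.

What is open? How high is the climb to this saddle point? What does the dispersion term do to it? What happens to the number when we go to M06-2X/def2-TZVP?

We take the shifts ahead of the barriers. For the dispersion term the calculation gives that at B3LYP-D3(BJ)/def2-SVP, in electronic energy, the D3(BJ) dispersion term lowers the barrier, counted from the minimum at the reactant end of the path, by 1.6 kcal/mol. For the other level it gives that set against B3LYP-D3(BJ)/def2-SVP, M06-2X/def2-TZVP//B3LYP-D3(BJ)/def2-SVP raises the barrier, counted from the minimum at the reactant end of the path, by 2.0 kcal/mol, both in electronic energy in the gas phase.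

Now the barriers themselves. According to the calculation, the barrier in electronic energy above the minimum at the reactant end of the path in the gas phase, always with the saddle point and the minima on both sides as optimised at B3LYP-D3(BJ)/def2-SVP, comes to 84.3 kcal/mol at B3LYP-D3(BJ)/def2-SVP, 85.9 kcal/mol at B3LYP/def2-SVP and 86.4 kcal/mol at M06-2X/def2-TZVP.

That leaves the product end, with its formal charges on C9 and the neighbouring nitrogen. Where does that minimum lie against the reactant? At the geometry's own level the calculation gives a reaction energy in electronic energy between the minima at the two ends of the path at B3LYP-D3(BJ)/def2-SVP in the gas phase that comes to 63.9 kcal/mol. With the dispersion term left out we get a reaction energy in electronic energy between the minima at the two ends of the path at B3LYP/def2-SVP//B3LYP-D3(BJ)/def2-SVP in the gas phase that comes to 64.8 kcal/mol. The remaining single point gives a reaction energy in electronic energy between the minima at the two ends of the path at M06-2X/def2-TZVP//B3LYP-D3(BJ)/def2-SVP in the gas phase that comes to 63.7 kcal/mol.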